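Look at `[CH2:8]=[CH:3]/[CH:2]=[CH:1]\[CH2:5]c1ccc(C#N)cc1` as drawn. C5 is a methylene carbon that carries the para-cyanophenyl ring on one side and C1 on the other. C1 and C2 share a cis double bond, and C3 and C8 share a second one that ends the chain as a terminal methylene. The cis arrangement puts C5 and the C3-C8 unit on the same side of the C1-C2 bond. In going to `[CH3:8]/[CH:3]=[CH:2]\[CH:1]=[CH:5]\c1ccc(C#N)cc1`, H5-C5 breaks and H5-C8 forms. C5-C1 rises to a double bond, C1-C2 drops to a single bond, C2-C3 rises to a double bond, and C3-C8 drops to a single bond. C8 ends as a methyl group, and the ring is now joined directly to a double bond.

From the structures one would expect the product to be the more stable side. The forecaster reasoned that the saturated carbon would cut the ring off from the diene in the reactant, and that the shifted double bonds would link ring, cyano group and diene into one conjugated chain. It reasoned that swapping a terminal alkene for an internal one should help as well. For the barrier, the forecaster thought that moving a hydrogen across five carbons while six electrons reorganise would be costly. It expected the ring next to C5 to ease this somewhat. It also expected an extended lowest conformer of the reactant to add a conformational cost.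

Now to energies: what follows is electronic energy at ωB97M-V/def2-TZVP on geometries from B3LYP-D3(BJ)/def2-SVP in the gas phase wherever nothing else is named, with each barrier counted from the reactant at its lowest located minimum. For this hydrogen shift the calculation finds a barrier in electronic energy above the reactant at its lowest located minimum at ωB97M-V/def2-TZVP//B3LYP-D3(BJ)/def2-SVP in the gas phase that comes to 35.3 kcal/mol. On the height of the climb, the blind forecast of 33.0 kcal/mol for the barrier in electronic energy above the reactant at its lowest located minimum at ωB97M-V/def2-TZVP//B3LYP-D3(BJ)/def2-SVP in the gas phase lies 2.3 kcal/mol under the calculated value. The two sides of the step are separated by a -4.6 kcal/mol reaction energy in electronic energy between the separate, relaxed molecules of the two sides at ωB97M-V/def2-TZVP//B3LYP-D3(BJ)/def2-SVP in the gas phase. The blind forecast of -7.0 kcal/mol for the reaction energy in electronic energy between the separate, relaxed molecules of the two sides at ωB97M-V/def2-TZVP//B3LYP-D3(BJ)/def2-SVP in the gas phase lies 2.4 kcal/mol under the calculated value.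

The same saddle point can be quoted with other numbers once the method is changed on fixed structures: with the saddle point and the minima on both sides kept as optimised at B3LYP-D3(BJ)/def2-SVP, the barrier in electronic energy above the reactant at its lowest located minimum in the gas phase comes to 30.8 kcal/mol at B3LYP-D3(BJ)/def2-SVP, 34.8 kcal/mol at M06-2X/def2-TZVP, 30.0 kcal/mol at PBE0-D3(BJ)/def2-TZVP, 34.9 kcal/mol at ωB97X-D/def2-TZVP and 35.3 kcal/mol at ωB97M-V/def2-TZVP. Taking the methods one at a time, set against B3LYP-D3(BJ)/def2-SVP, M06-2X/def2-TZVP//B3LYP-D3(BJ)/def2-SVP raises the barrier, counted from the reactant at its lowest located minimum, by 3.9 kcal/mol, both in electronic energy in the gas phase. Next, set against B3LYP-D3(BJ)/def2-SVP, PBE0-D3(BJ)/def2-TZVP//B3LYP-D3(BJ)/def2-SVP moves the barrier, counted from the reactant at its lowest located minimum, by 0.8 kcal/mol, which counts as about the same, both in electronic energy in the gas phase. Finally, set against B3LYP-D3(BJ)/def2-SVP, ωB97X-D/def2-TZVP//B3LYP-D3(BJ)/def2-SVP raises the barrier, counted from the reactant at its lowest located minimum, by 4.1 kcal/mol, both in electronic energy in the gas phase.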